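`C/[CH:8]=[C:3](/C)[C:9](=[O:1])[NH:4]C`

Question: for the step drawn here, which bonds change between which atoms, how far and which way is its barrier corrected, and what margin belongs to a further step of the same sort? As drawn, C9 is a carbonyl carbon bearing O1, the nitrogen N4 and C3; N4 carries a hydrogen and a methyl group; C3 carries a methyl group and is double-bonded to C8, which carries a methyl group and a hydrogen: `C/[CH:8]=[C:3](/C)[C:9](=[O:1])[NH:4]C>>C[C@H:8]([C:3](C)=[C:9]=[O:1])[NH:4]C`. In this step a carbon-nitrogen bond forms, a carbon-nitrogen bond breaks, a carbon-carbon single bond becomes a double bond and a carbon-carbon double bond becomes a single bond; the steps of its class, steps that start from one molecule, taken from two public data sets and computed anew, all share this pattern of bonds between the same elements. The class takes in which changing bonds share an atom and leaves out all else in a structure; in size the members go up to 9 non-hydrogen atoms. The reactant is a secondary amide whose carbonyl carbon C9 stands directly on an alkene carbon, and the atoms N4, C9, C3 and C8 make up an open chain. In the step, N4-C8 forms and N4-C9 breaks. C3-C8 drops to a single bond, and C9-C3 rises to a double bond. At the saddle point, four of the five labelled atoms form a ring and the other labelled atom lies outside it. The product is a ketene with a new N4-C8 bond: C9 now bears just C3 and O1, and C8, a stereocentre, bears N4, C3, a methyl group and a hydrogen. In this class one molecule passes through the saddle point; its barriers here are measured from the minimum at the reactant end of the path, at B3LYP-D3(BJ)/def2-SVP, gas phase, on that level's own geometries and harmonic frequencies. Vibrations keep half a quantum each even at absolute zero: the zero-point energy; its change on the way to the saddle point goes into the barrier. -1.5 kcal/mol: that is the correction of this step, whose barrier is 58.7 kcal/mol in electronic energy and 57.2 kcal/mol with zero-point energy. In the 165 steps counted for this class the median correction is -1.8 kcal/mol, four in five from -2.9 kcal/mol to -1.1 kcal/mol; this step's correction lies inside that range. With only the electronic barrier of a further step in hand: take off 1.8 kcal/mol, keep 1.1 kcal/mol as margin; at least four of five counted steps lay inside. Here: 58.7 kcal/mol less 1.8 kcal/mol leaves 56.9 kcal/mol, against 57.2 kcal/mol computed: 0.3 kcal/mol apart, inside the margin.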